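An amide nitrogen and a sulfinyl group sit next to the reacting atoms in `CC(=O)N(C)[C:4](=[CH2:8])[CH2:9][S@@:2](C)=[O:7]>>CC(=O)N(C)[C:4]([CH2:8][O:7][S:2]C)=[CH2:9]`. As drawn, from left to right, this step is a [2,3]-sigmatropic rearrangement of an allylic sulfoxide or selenoxide (the Mislow-Evans type). The reactant holds a chain of three carbon atoms. C8 is a terminal methylene carbon, doubly bonded to the central carbon C4, and C4 is singly bonded to a second methylene carbon, C9. C8 and C9 each carry two hydrogens in both structures, so neither end of the chain bears a substituent other than the sulfur or oxygen involved in the step. C4 bears the amide nitrogen, which carries a methyl group and an acetyl group and no hydrogen; none of the bonds at this nitrogen changes. C9 bears the sulfur S2. S2 carries a methyl group and the oxygen O7, drawn with a double bond to sulfur, and the drawing fixes the configuration at S2. The step joins O7 to the methylene end of the double bond: the new bond C8-O7 forms, and the bond C9-S2 breaks. C4-C9 rises to a double bond, C8-C4 drops to a single bond, and S2-O7 drops to a single bond. At the saddle point the reacting atoms C4, C8, O7, S2 and C9 form a ring of five atoms. What is new in the product, `[CH2:9]=[C:4]([CH2:8][O:7][S:2]C)N(C)C(C)=O`, is a carbon-oxygen-sulfur chain: C8 bears O7, S2 bears O7 and its methyl group, and no configuration is drawn at sulfur. C9 is now the terminal methylene carbon of the double bond at C4. Barriers from the reactant at its lowest located minimum, in electronic energy, in the gas phase, on geometries optimised at B3LYP-D3(BJ)/def2-SVP. At M06-2X/def2-TZVP this step's barrier is 25.9 kcal/mol, at ωB97M-V/def2-TZVP 26.9 kcal/mol: a move by +1.0 kcal/mol. Of its class 99 steps are computed alike: for them that move has a median of +0.4 kcal/mol, and eight of ten lie between -0.2 kcal/mol and +1.0 kcal/mol: this step lies at the upper edge of that span. The class's median move, +0.4 kcal/mol, is small: what counts on a next step of this class computed alike is the allowance: the barrier at M06-2X/def2-TZVP with the median added came within 0.6 kcal/mol of the barrier at ωB97M-V/def2-TZVP in eight of ten or more of these steps. This step's own sum, 26.3 kcal/mol, misses its barrier at ωB97M-V/def2-TZVP by 0.6 kcal/mol: within the allowance; without the median added the miss is 1.0 kcal/mol; this step is itself among the 99 steps counted.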